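`[CoH:5]<-1(<-[C-:2]#[O+])(<-[C-]#[O+])(<-[C-]#[O+])<-[CH:3](=[CH2:4]1)[C@H](c1ccccc1)[C@@]1(C(=O)C=C(C([C@@H]1O)=O)OC)O`

Next to cobalt Co5 sit the hydrogen H5, the carbonyl groups, among them the one on C2, and the alkene C3-C4, held side-on: `[CoH:5]<-1(<-[C-:2]#[O+])(<-[C-]#[O+])(<-[C-]#[O+])<-[CH:3](=[CH2:4]1)[C@H](c1ccccc1)[C@@]1(C(=O)C=C(C([C@@H]1O)=O)OC)O>>[Co:5](<-[C-]#[O+])(<-[C-:2]#[O+])(<-[C-]#[O+])[C@@H:3]([CH3:4])[C@@H]([C@]1(O)C(=O)C=C(OC)C([C@@H]1O)=O)c1ccccc1`. We mark the two alkene carbons on the board: C4 is the terminal methylene, and C3 carries the branched group, a carbon bearing a phenyl group and a cyclohexenedione ring with hydroxy and methoxy groups. In kind, the step is an insertion of an alkene into a cobalt-hydrogen bond that gives the branched alkyl. In the starting complex Co5 bears three carbon monoxide ligands. The neural network potential OrbMol v2 provided the energies and structures; OrbMol v2 aims to copy ωB97M-V/def2-TZVPD, and a small network taught at that level on similar steps corrected both geometries and energies. At the start C2 stands opposite H5 on Co5, and at the end it stands beside H5.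

The forecaster had the drawing, the kind of step, the method and a note on the starting form, and no number. The forecaster reasoned that the alkene had to turn about its hold on cobalt until C4, C3, Co5 and H5 shared one plane, and it judged that this turn cost much of the barrier, as the metal gave up its best donation of electrons into the alkene. It considered the hydrogen shift itself easy on an electron-rich carbonyl metal. It saw no hindrance at the terminal C4, but it expected the large branched group on C3 to press on the carbonyls as C3 became tetrahedral and its bond to the metal tightened. It therefore expected a moderate barrier, above that of a simple alkene. It judged the step mildly uphill, reasoning that the crowded secondary alkyl lost the alkene's draw on metal electrons and gained a strong carbon-hydrogen bond, with a weak agostic contact or a nearby oxygen partly filling the empty site. It pictured a compact, slightly late, three-centre saddle, with Co5-H5 only a little stretched and C4-H5 still long.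

Now we put the calculation on the board and read it point by point. All three points were calculated with paired spins, as a singlet. The scale is gas-phase electronic energy, from the starting form. On that scale we write down a saddle point 7.5 kcal/mol above the start. The barrier is that of one starting conformer. The forecast of 10.5 kcal/mol for the barrier came out 3.0 kcal/mol too high. Next we mark the other end of the profile. The second minimum sits 1.8 kcal/mol below the first. On end minus start the forecaster said 3.0 kcal/mol, which is 4.8 kcal/mol too high. Zero-point energy is missing from the electronic energies, while a hydrogen moves in this step.

Now we sketch the moving atoms. C4-H5 forms, and Co5-H5 and Co5-C4 pass into an agostic contact. At the end H5 and C4 are held by Co5 in an agostic contact, which the drawing omits. At the start the alkene lies across the line from Co5 to H5, and at the saddle point it is still partly turned. What angle do we draw at the migrating hydrogen? At the transition state the angle Co5-H5-C4 comes to 83°. We follow H5 onto the terminal carbon first. C4-H5 passes from 1.69 Å in the transition state to 1.16 Å at the end. The guess for C4-H5 in the transition structure, 1.63 Å, lay 0.06 Å too short. Then we take the same hydrogen from the metal side. Co5-H5 passes from 1.47 Å at the start to 1.49 Å at the saddle point and to 1.74 Å at the end. The guess of 1.56 Å for Co5-H5 at the transition state came out 0.07 Å too long. We turn to the alkene carbons and write their lengths in a column. Co5-C4 reads 2.11 Å at the saddle point, against 2.07 Å at the start and 2.20 Å at the end. At the transition state Co5-C3 is 2.11 Å, at the end 1.98 Å. At the saddle point C3-C4 measures 1.40 Å; it is 1.39 Å at the start and 1.50 Å at the end. Last on this side of the board comes the carbonyl carbon. At the transition state Co5-C2 comes to 1.80 Å; it is 1.84 Å at the start and 1.78 Å at the end. We finish by drawing a box around what we have. Forms with the ligands rearranged were not computed. No other reactive group of the molecule was examined. Just this one step of the cycle was calculated. The calculation did not choose which carbon ends on cobalt; the drawing set it.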